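`C[C:4]1(C)[CH:2]=[CH:6][C:5](c2cccc(C#N)c2)=[CH:9][S:1]1`

What does this sulfur ring turn into when the bond between S1 and C4 breaks, and what is attached to the atoms involved?

Good question; let us take it patiently, beginning with the groups on the atoms as drawn. C4, at one end of the bond that breaks, carries two methyl groups and has C2 as its ring neighbour. S1, at the other end, carries no substituent and has C9 as its ring neighbour. C9 bears one hydrogen, and so do C2 and C6. C5, next to C9, bears a phenyl ring with a cyano group in the meta position. Here is the reaction as drawn: `C[C:4]1(C)[CH:2]=[CH:6][C:5](c2cccc(C#N)c2)=[CH:9][S:1]1>>C[C:4](C)=[CH:2]/[CH:6]=[C:5](/c1cccc(C#N)c1)[CH:9]=[S:1]`.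

As drawn, from left to right, this step is a six-electron ring opening of a 2H-thiopyran, in which the bond from sulfur to the saturated ring carbon breaks, to an open-chain thiocarbonyl compound with a cis middle double bond.

On the left stands a six-membered ring made of one sulfur and five carbons, in which C2-C6 and C5-C9 are the double bonds. On the right stands an open chain that runs from C4 through C2, C6 and C5 to C9 and ends in S1. Now look at the bonds, one at a time. S1-C4 breaks, which places sulfur and the dimethyl-bearing carbon at opposite ends of the chain. No bond joins two atoms that were unbonded in the ring. S1-C9 rises to a double bond, which gives the chain its thiocarbonyl end. C4-C2 rises to a double bond, which gives the other end of the chain a carbon with two methyl groups. C2-C6 drops to a single bond. C6-C5 rises to a double bond, and this is the cis middle double bond, with the substituted phenyl ring on C5. C5-C9 drops to a single bond.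

A reaction energy is the difference between the reactant and the product, each at its lowest located minimum; all energies are electronic energies in the gas phase; one set of geometries, optimised at B3LYP-D3(BJ)/def2-SVP, serves both levels.

The reaction energy of this step is 9.6 kcal/mol at B3LYP/def2-SVP, 13.0 kcal/mol at B3LYP-D3(BJ)/def2-SVP: the reaction energy shifts by +3.4 kcal/mol.

Over 290 counted steps of this class, the same change of level shifts the reaction energy by +2.7 kcal/mol in the median, by +1.4 kcal/mol to +4.0 kcal/mol in eight of ten; this step is among those counted and lies inside that span.

On a further step of the class, the reaction energy at B3LYP-D3(BJ)/def2-SVP is estimated as the one at B3LYP/def2-SVP plus 2.7 kcal/mol, allowing 1.3 kcal/mol, as far as that span reaches from the median; the margin tells how well the one level can stand in for the other in this class, not how accurate either is.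

Applied to this step, the rule turns 9.6 kcal/mol into 12.3 kcal/mol (plus 2.7 kcal/mol); at B3LYP-D3(BJ)/def2-SVP the calculation gives 13.0 kcal/mol; the difference, 0.7 kcal/mol, is inside the margin.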